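How high is the barrier for this cobalt step, and what can the drawing tell us before any energy comes in? Here is the step: `[CoH:4]<-1(<-[C-]#[O+])(<-[C-]#[O+])(<-[P:5](C)(C)C)<-[CH2:2]=[CH:3]1CCN1C(/C(=C/NC(C)(C)C)C(=O)c2cccc(c21)C)=O>>[Co:4]([C@H:3](CCN1c2c(C)cccc2C(/C(=C\NC(C)(C)C)C1=O)=O)[CH3:2])(<-[C-]#[O+])(<-[C-]#[O+])<-[P:5](C)(C)C`. The step is a hydride shift from cobalt to the end carbon of a bound alkene. At the start, Co4 carries the hydride H4 and holds the alkene C2-C3 side-on. C3 carries a chain that ends at the nitrogen of a lactam ring. That ring is fused to a benzene ring bearing a methyl group, and it also carries a ketone and a methylene group with a tert-butylamino substituent. This ring system stays the same across the step, and the atoms to watch are H4, C2, C3 and Co4. The ligands of Co4 at the start include trimethylphosphine and two carbon monoxide ligands. In the end drawing, C3 sits on Co4 as an alkyl carbon, and C2 has become a methyl group. C2-H4 forms, and Co4-H4 and Co4-C2 pass into an agostic contact. At the end H4 and C2 are held by Co4 in an agostic contact that is not drawn.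

The drawing leaves several questions open. How does the alkene lie against the hydride? The alkene starts turned across the bond from Co4 to H4 and must line up on the way. Where does P5 sit relative to H4? On Co4, P5 starts opposite H4, and at the end it stands beside H4. Which spin state applies? The complex was taken as a singlet at all three points. How many ligand arrangements were computed? One arrangement of the ligands was computed. Were other parts of the molecule tested? No other reactive group of the molecule was tried. OrbMol v2 (a neural network potential) produced both energies and geometries; OrbMol v2 aims to copy ωB97M-V/def2-TZVPD, and a small network trained at this level on like steps corrected both geometries and energies.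

Start with the hydrogen as it leaves the metal. Co4-H4 measures 1.49 Å at the transition state, against 1.46 Å in the first minimum and 1.74 Å in the second minimum. Now take the alkene and its hold on cobalt. At the transition state Co4-C2 measures 2.10 Å; it is 2.06 Å in the first minimum and 2.19 Å in the second minimum. C3-C2 measures 1.41 Å in the transition state, against 1.40 Å in the first minimum and 1.50 Å in the second minimum. Co4-C3 moves from 2.06 Å at the transition state to 1.96 Å in the second minimum. Then comes the new bond. C2-H4 moves from 1.63 Å in the transition structure to 1.17 Å in the second minimum. Two angles complete the picture of the moving hydrogen at the saddle. The angle C3-Co4-H4 measures 87° at the saddle point, and the angle Co4-H4-C2 measures 84° at the saddle point.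

Now back to the opening question. Barriers count from the starting minimum, as gas-phase electronic energy. The path crosses a saddle point 10.2 kcal/mol above the start. One initial conformer underlies the barrier. The step ends 1.8 kcal/mol above its start. The electronic energies contain no zero-point energy, and a hydrogen moves in this step. The drawing fixed which carbon ends on cobalt, and the calculation did not choose it.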